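In `C[C@H:6]1[CH:5]=[CH:4][C@@H:9]1C>>C/[CH:6]=[CH:5]/[CH:4]=[CH:9]/C` no bond has to be made and one has to be broken, C6-C9. As drawn, from left to right, this step is an electrocyclic ring opening of a cyclobutene.

The reactant is a cyclobutene carrying two methyl groups. Its ring holds four carbons, C6, C5, C4 and C9, with its one double bond drawn between C5 and C4. C6 and C9 are the two saturated ring atoms: each bears one methyl group and one hydrogen, and each is drawn as a stereocentre with its configuration given. C5 and C4 each bear one hydrogen and nothing else beyond the ring. The molecule holds only carbon and hydrogen, carries no formal charge, and has no substituents apart from the two methyl groups. The bond C6-C9 joins the two ring atoms that carry those methyl groups, and the ring double bond lies opposite it.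

In this step C6-C9 breaks and the ring opens. C6-C5 rises to a double bond, C4-C9 rises to a double bond, and C5-C4 drops to a single bond. No atom is added or lost, so reactant and product are isomers. What is new in the product is an open chain of six carbons with two double bonds, each drawn trans, joined through a central single bond. C6 and C9 are now alkene carbons, each bearing one hydrogen and one methyl group, and neither is a stereocentre any longer.

Electronic energies in the gas phase, barriers from the reactant at its lowest located minimum; both levels on geometries from B3LYP-D3(BJ)/def2-SVP. 31.3 kcal/mol at B3LYP-D3(BJ)/def2-SVP, 29.1 kcal/mol at B3LYP-D3(BJ)/def2-TZVP: this step's barrier moves by -2.2 kcal/mol between the two. Eight of ten of the 208 steps of its class computed alike show a move between -2.4 kcal/mol and -1.6 kcal/mol, with a median of -2.1 kcal/mol: this step lies inside that span. In eight of ten or more of these steps the class's median, added to the barrier at B3LYP-D3(BJ)/def2-SVP, gave the barrier at B3LYP-D3(BJ)/def2-TZVP to within 0.5 kcal/mol: on a next step of the class computed alike allow for that much. This step's own sum, 29.2 kcal/mol, misses its barrier at B3LYP-D3(BJ)/def2-TZVP by 0.1 kcal/mol: within the allowance; taken as it is, the barrier at B3LYP-D3(BJ)/def2-SVP misses that at B3LYP-D3(BJ)/def2-TZVP by 2.2 kcal/mol; this step is one of the 208 steps counted.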